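How high is the barrier to the one new bond in this step? Here it is as drawn: `O=C(C(F)(F)F)N(c1c(ccc[c:3]1)Cc1c2c(cccc2)c([nH]n1)=O)C[CH:8]=[CH2:1]>>[nH]1nc(c2c(c1=O)cccc2)Cc1c2N(C(=O)C(F)(F)F)C[CH:8][CH2:1][c:3]2ccc1`. In kind, the step is a six-membered ring closure by an aryl radical on an allyl group.

Read the reactant with me. C3 is the ring carbon that carries the radical. Its neighbour on the ring carries the nitrogen, and that nitrogen holds two groups: a trifluoroacetyl group and the allyl group. The allyl group has its double bond between C8 and the terminal methylene carbon C1. The ring carbon on the other side of the nitrogen-bearing carbon carries a methylene link to a phthalazinone.

What has to change? C1-C3 forms. C1-C8 turns into a single bond. In the product, C8 carries the radical, and the nitrogen sits in a new ring.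

Which questions are open? How far apart are C1 and C3 in the transition structure, and how much has C1-C8 stretched there? The drawn double bond comes out as C1-C8 at 1.32 Å at the reactant end of the path. Now look at C1-C3 at 2.32 Å in the transition state and C1-C8 at 1.35 Å at the transition state. The new ring has C1-C3 of length 1.51 Å at the path's product end and C1-C8 at 1.49 Å at the product end.

Turn to the energies: for these, values are gas-phase electronic energy, measured from the starting minimum. Energies and structures stem from a neural network potential named OrbMol v2.

How high, then, is the climb? The computation returns a 5.6 kcal/mol barrier. And where does the step finish? It comes out with a reaction energy of -38.6 kcal/mol, between the minima at either end. The path began from a single initial conformer. The potential stands in for ωB97M-V in def2-TZVPD.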